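Look at the two molecules as drawn, and start with what you can see on the atoms that react. On the left stands `FC(F)(F)[C:4]#[N+:7][O-:5]`: C4 carries a trifluoromethyl group and is triple-bonded to N7, and N7 carries O5. N7 has a formal positive charge and O5 a formal negative one. Its partner is `COc1ccc(C[C:8]#[CH:3])cc1`, where C8 and C3 are the two ends of a carbon-carbon triple bond. C3 carries one hydrogen atom. C8 carries a methylene group, and that methylene links it to a benzene ring with a methoxy group in the para position. On the right you find `COc1ccc(C[c:8]2[c:4](C(F)(F)F)[n:7][o:5][cH:3]2)cc1`.

As drawn, from left to right, this step is a 1,3-dipolar cycloaddition of a nitrile oxide to an alkyne.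

Which atoms meet? Read the labels across the arrow. You find C4 bonded to C8 on the right, so C4-C8 forms. You find O5 bonded to C3, so O5-C3 forms. Which end of the alkyne goes to which atom? The substituted carbon C8 is the one joined to C4, and the terminal carbon C3 is the one joined to O5. And the old triple bonds? C4-N7 and C8-C3 are triple on the left and double on the right. N7 and O5 stay joined by the single bond drawn on both sides. What is new in the product? A ring of five atoms, an isoxazole, runs through C8, C4, N7, O5 and C3. In it C4 bears the trifluoromethyl group, C8 bears the methylene group with its benzene ring, C3 bears its hydrogen, and the formal charges on N7 and O5 are gone.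

Gas phase, electronic energies, barriers from the separated molecules; the geometries come from B3LYP-D3(BJ)/def2-SVP. At B3LYP-D3(BJ)/def2-SVP this step's barrier is 7.2 kcal/mol, at B3LYP-D3(BJ)/def2-TZVP 11.0 kcal/mol: a move by +3.8 kcal/mol. For that change the class's median is +2.8 kcal/mol over 111 steps computed alike; eight of ten lie between +2.2 kcal/mol and +3.8 kcal/mol; this step lies at the upper edge of that span. Add the class's median to a barrier at B3LYP-D3(BJ)/def2-SVP: in eight of ten or more of these steps the sum lay within 1.0 kcal/mol of the barrier at B3LYP-D3(BJ)/def2-TZVP; on a next step of the class allow for as much. For this step too the sum came within the allowance: 10.0 kcal/mol, 1.0 kcal/mol from its barrier at B3LYP-D3(BJ)/def2-TZVP; without the median added the miss is 3.8 kcal/mol; this step is one of the 111 steps counted.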